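`CCC[C@@H:8]([CH2:7][CH:5]=[CH2:9])[CH:1]=[CH2:2]`

Let us start with the bonds. C9-C2 forms, joining the two terminal methylene carbons, and C7-C8 breaks, the bond between the allylic methylene and the carbon that bears the propyl chain. Around these, C5-C7 rises to a double bond and C8-C1 rises to a double bond, while C9-C5 drops to a single bond and C1-C2 drops to a single bond. We write the reactant as `CCC[C@@H:8]([CH2:7][CH:5]=[CH2:9])[CH:1]=[CH2:2]` and the product as `CCC/[CH:8]=[CH:1]/[CH2:2][CH2:9][CH:5]=[CH2:7]`. Reading the labels round, C1, C2, C9, C5, C7 and C8 are the reacting atoms, and at the saddle point they form a ring of six atoms in a chair shape. The propyl group stays on C8 throughout and ends on the new C8-C1 double bond.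

The saddle point and the minima on both sides are optimised once, and every other level is a single point on those structures. Before any energy goes on the board we fix our convention: energies are given in electronic energy at B3LYP-D3(BJ)/def2-SVP in the gas phase, unless something else is named, and a barrier is counted from the reactant at its lowest located minimum.

How high is the barrier of this step, and how does the number differ from one level to another? The geometry's own level yields a barrier of 31.6 kcal/mol in electronic energy above the reactant at its lowest located minimum at B3LYP-D3(BJ)/def2-SVP in the gas phase. Taking the levels by name, we come next to a barrier of 33.1 kcal/mol in electronic energy above the reactant at its lowest located minimum at B3LYP/6-31G(d)//B3LYP-D3(BJ)/def2-SVP in the gas phase. After that we write down a barrier of 35.3 kcal/mol in electronic energy above the reactant at its lowest located minimum at M06-2X/def2-TZVP//B3LYP-D3(BJ)/def2-SVP in the gas phase. The fourth entry on the board is a barrier of 37.8 kcal/mol in electronic energy above the reactant at its lowest located minimum at ωB97X-D/def2-SVP//B3LYP-D3(BJ)/def2-SVP in the gas phase.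

What about the energy between the two sides? For the geometry's own level we note a -1.6 kcal/mol reaction energy in electronic energy between the separate, relaxed molecules of the two sides at B3LYP-D3(BJ)/def2-SVP in the gas phase. Beside it stands a -3.5 kcal/mol reaction energy in electronic energy between the separate, relaxed molecules of the two sides at B3LYP/6-31G(d)//B3LYP-D3(BJ)/def2-SVP in the gas phase. Then we have a -1.2 kcal/mol reaction energy in electronic energy between the separate, relaxed molecules of the two sides at M06-2X/def2-TZVP//B3LYP-D3(BJ)/def2-SVP in the gas phase. The calculation also gives a -1.3 kcal/mol reaction energy in electronic energy between the separate, relaxed molecules of the two sides at ωB97X-D/def2-SVP//B3LYP-D3(BJ)/def2-SVP in the gas phase.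

Now the shifts of the barrier, in the same order of levels. In electronic energy in the gas phase, the change from B3LYP-D3(BJ)/def2-SVP to B3LYP/6-31G(d)//B3LYP-D3(BJ)/def2-SVP raises the barrier, counted from the reactant at its lowest located minimum, by 1.5 kcal/mol. In electronic energy in the gas phase, the change from B3LYP-D3(BJ)/def2-SVP to M06-2X/def2-TZVP//B3LYP-D3(BJ)/def2-SVP raises the barrier, counted from the reactant at its lowest located minimum, by 3.8 kcal/mol. In electronic energy in the gas phase, the change from B3LYP-D3(BJ)/def2-SVP to ωB97X-D/def2-SVP//B3LYP-D3(BJ)/def2-SVP raises the barrier, counted from the reactant at its lowest located minimum, by 6.2 kcal/mol.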